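`CC(=O)[N-:8][N+:7](C)=[CH2:1].C[C:6](C=O)=[CH2:4]`

Student: How far does the barrier of this cycloaddition depend on the level at which it is evaluated?

Tutor: Begin with the bonds. C1-C6 forms and N8-C4 forms. These are the two new bonds, and they join `CC(=O)[N-:8][N+:7](C)=[CH2:1]` to `C[C:6](C=O)=[CH2:4]`. In the drawn structures C1-N7 drops to a single bond, and C6-C4 drops to a single bond as well. C1 is the methylene end of the first molecule; it is bound to N7, which carries a methyl group and the positive formal charge. N8, next to N7, carries the negative formal charge and the acetyl group. In the second molecule C4 is the methylene end of the double bond, and C6 bears a methyl group and the aldehyde group. Once both new bonds are closed, the atoms C1, N7, N8, C4 and C6 make up the five-membered ring of `CC(=O)[N:8]1[CH2:4][C@:6](C)(C=O)[CH2:1][N:7]1C`, and C6 has become a stereocentre with four carbon neighbours.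

The saddle point that was located for this step has the endo shape, with the aldehyde carbonyl group s-cis to the reacting C6-C4 double bond. Its geometry, and those of the minima on both sides, were optimised once; every other level named below is a single point on those same structures.

How high is the climb from the two free molecules, and how much energy is set free on closing the ring? A convention comes before any answer: the level is B3LYP-D3(BJ)/def2-SVP in the gas phase and the energies are given in electronic energy, unless something else is named; a barrier is counted from the separated molecules. At the geometry's own level the calculation finds a barrier in electronic energy above the separated molecules at B3LYP-D3(BJ)/def2-SVP in the gas phase that comes to 1.6 kcal/mol. Alongside it stands a reaction energy of -41.7 kcal/mol in electronic energy between the separate, relaxed molecules of the two sides at B3LYP-D3(BJ)/def2-SVP in the gas phase.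

What do the other levels say of the same structures? Take them by name, starting with the one that shares the basis set. There we meet a barrier in electronic energy above the separated molecules at B3LYP/def2-SVP//B3LYP-D3(BJ)/def2-SVP in the gas phase that comes to 11.5 kcal/mol, and in electronic energy in the gas phase, the change from B3LYP-D3(BJ)/def2-SVP to B3LYP/def2-SVP//B3LYP-D3(BJ)/def2-SVP raises the barrier, counted from the separated molecules, by 9.8 kcal/mol. The ring closure has a reaction energy of -32.6 kcal/mol in electronic energy between the separate, relaxed molecules of the two sides at B3LYP/def2-SVP//B3LYP-D3(BJ)/def2-SVP in the gas phase.

Next in the series, the single points yield a barrier in electronic energy above the separated molecules at PBE0-D3(BJ)/def2-TZVP//B3LYP-D3(BJ)/def2-SVP in the gas phase that comes to 4.9 kcal/mol. Set against the starting value, in electronic energy in the gas phase, the change from B3LYP-D3(BJ)/def2-SVP to PBE0-D3(BJ)/def2-TZVP//B3LYP-D3(BJ)/def2-SVP raises the barrier, counted from the separated molecules, by 3.3 kcal/mol.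

Two levels remain, and they share a name apart from the basis set. With the first of them the climb is a barrier in electronic energy above the separated molecules at ωB97X-D/def2-SVP//B3LYP-D3(BJ)/def2-SVP in the gas phase that comes to 4.1 kcal/mol, and in electronic energy in the gas phase, the change from B3LYP-D3(BJ)/def2-SVP to ωB97X-D/def2-SVP//B3LYP-D3(BJ)/def2-SVP raises the barrier, counted from the separated molecules, by 2.5 kcal/mol. With the second it is a barrier in electronic energy above the separated molecules at ωB97X-D/def2-TZVP//B3LYP-D3(BJ)/def2-SVP in the gas phase that comes to 8.6 kcal/mol. As for the shift, in electronic energy in the gas phase, the change from B3LYP-D3(BJ)/def2-SVP to ωB97X-D/def2-TZVP//B3LYP-D3(BJ)/def2-SVP raises the barrier, counted from the separated molecules, by 7.0 kcal/mol.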